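`CCc1ccc[n:7][c:5]1[N:2]=[N+:9]=[N-:4]>>CCc1ccc[n:7]2[c:5]1[n:2][n:9][n:4]2`

`COc1ccc[n:7][c:5]1[N:2]=[N+:9]=[N-:4]>>COc1ccc[n:7]2[c:5]1[n:2][n:9][n:4]2`

As drawn, from left to right, either reaction is an azide-tetrazole ring closure.

The ethyl member and the methoxy member differ at a single ring position, which carries an ethyl group in the former and a methoxy group in the latter. The rest of the two reactants is the same: a pyridine ring with N7 as its ring nitrogen and an azide group on the neighbouring ring carbon C5. The azide chain runs from N2, bonded to C5, through N9 to the terminal atom N4. In the reactants N9 bears a positive formal charge and N4 a negative one; the products are drawn without charges. In both reactions N7-N4 forms, and no bond breaks as drawn. C5-N2 gains double-bond character, and N9-N4, drawn double in the azide, stands in the new ring. The changed group sits on the ring carbon bonded directly to C5, and C5 separates that carbon from N7. This carbon gains no bond and loses none. In each product, a five-membered tetrazole ring shares an edge with the six-membered ring, and the ethyl or methoxy group stays in place on the six-membered ring.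

A barrier means, for both members, the height above the reactant at its lowest located minimum; the energies in both media rest on the geometries optimised in the gas phase; two barriers that lie 1.0 kcal/mol or less apart count as too close to call; every barrier below is an electronic energy at B3LYP-D3(BJ)/def2-SVP. In the gas phase the calculation gives 19.5 kcal/mol for the ethyl member and 20.0 kcal/mol for the methoxy member, a gap of 0.5 kcal/mol: too close to call. In a conductor-like polarizable continuum model of acetonitrile, the ethyl member has a barrier of 18.5 kcal/mol and the methoxy member one of 21.7 kcal/mol; the ethyl member's is the lower by 3.2 kcal/mol. With the change of medium the ethyl member's barrier moves by -1.0 kcal/mol and the methoxy member's by +1.7 kcal/mol; the gap between the two, counted as the methoxy member's barrier less the ethyl member's, changes from +0.5 kcal/mol to +3.2 kcal/mol, by 2.7 kcal/mol. Taking the counted pairs of the class together, 424 pairs of 368 reactions, a gap moves by 0.3 kcal/mol in the median where a barrier moves by 1.0 kcal/mol (sizes alone), and by 0.5 kcal/mol or less in eight pairs of ten; where the gap is called in the gas phase, in 82 pairs, the order holds in the conductor-like model of acetonitrile in 59, turns in none and is too close to call in 23; this pair is among those counted. If a further pair of this class is in question, the gap in the conductor-like model of acetonitrile is estimated as the gap in the gas phase, plus or minus 0.5 kcal/mol in eight cases of ten; against a gap's 0.3 kcal/mol, a barrier's own median move is 1.0 kcal/mol: twice as much or more; none of these numbers says how accurate the continuum model is. This pair's gap moves by 2.7 kcal/mol, beyond the allowance of 0.5 kcal/mol; too close to call in the gas phase, the pair's order is called in the conductor-like model of acetonitrile: the ethyl member has the lower barrier.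

How often such an estimate holds was counted on some computed cases of the class; for further cases it may hold less often.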